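Question: for the step `C[C:9]#[N+:8][CH2-:5].C[C:2](C1CC1)=[CH2:6]>>C[C:9]1=[N:8][CH2:5][CH2:6][C@:2]1(C)C1CC1`, which bonds have to change, where on the path does the transition state lie, and how high is the barrier?

Answer: two bonds have to be made, C9-C2 and C5-C6, and no bond is drawn as broken. C2-C6 drops to a single bond, and N8-C9 drops from a triple to a double bond. The step drawn here, read from left to right, is a 1,3-dipolar cycloaddition of a nitrile ylide to an alkene.

Take the two reactants atom by atom. In the nitrile ylide, C5 is a methylene carbon with a formal negative charge, N8 bears a formal positive charge, and C9, bonded to N8, carries a methyl group. In the alkene, C2 and C6 are the two doubly bonded carbons: C6 is a terminal methylene, and C2 carries a methyl group and a cyclopropyl ring. C5 and C6 each carry two hydrogens. C5 and C9 stand on either side of N8, so these two carbons are the atoms that meet the alkene: C5 joins C6, and C9 joins C2. The drawn product has a five-membered ring that carries a cyclopropyl ring. Its ring atoms run C9, N8, C5, C6, C2 and back to C9, and C2 is now a quaternary carbon. All of this can be read from the drawing. The position of the transition state and the height of the barrier have to come from the calculation.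

Throughout, the level is B3LYP-D3(BJ)/def2-SVP in the gas phase and the energies are given in electronic energy, unless something else is named; a barrier is counted from the complex of the two partners. Bond orders are Wiberg bond orders in the IAO basis. To follow the reaction, watch C9-C2 and C5-C6: at 26% of the stretch of the path in which the bonds change the electronic energy at B3LYP-D3(BJ)/def2-SVP in the gas phase is 9.9 kcal/mol above the complex of the two partners, with C9-C2 at 2.52 Å (bond order 0.13), C5-C6 at 2.65 Å (0.14).

Where does the transition state lie? The transition state comes at 36% of the stretch of the path in which the bonds change. How far have the bond changes come there? Judged by how far the bond changes have come at the transition state, 24% on average (under 40% early, over 60% late), the transition state is early; the per cent of the stretch says where it lies on the way, which is another measure. How high is the barrier? The climb comes out as a 10.8 kcal/mol barrier in electronic energy above the complex of the two partners at B3LYP-D3(BJ)/def2-SVP in the gas phase. Beside it stands a 12.8 kcal/mol barrier in electronic energy above the complex of the two partners at ωB97M-V/def2-TZVP//B3LYP-D3(BJ)/def2-SVP in the gas phase. The path has a single stage.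

Past the transition state, C9-C2 and C5-C6 are again the bonds to read: at 76% of the stretch of the path in which the bonds change the electronic energy at B3LYP-D3(BJ)/def2-SVP in the gas phase is 18.1 kcal/mol below the complex of the two partners, with C9-C2 at 2.00 Å (bond order 0.72), C5-C6 at 1.92 Å (0.83). At 76% of that stretch the path is not yet at its end: the energy there lies 45.5 kcal/mol above the minimum at the product end of the path. The step has a -63.6 kcal/mol reaction energy in electronic energy between the minima at the two ends of the path at B3LYP-D3(BJ)/def2-SVP in the gas phase. This step's reaction energy is better taken from ωB97M-V/def2-TZVP, which on the same geometries gives -71.9 kcal/mol.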